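In the reactant `CO[C@@H:7]1[C:8](=O)[CH:2]=[C:9]1C(=O)N(C)C`, C7 carries a methoxy group and one hydrogen, C8 is the carbonyl carbon of a ketone, C2 carries one hydrogen, and C9 carries the dimethylamide group through that group's carbonyl carbon. These carbons are linked in a ring: C7 is bonded to C8 and C9, C8 is also bonded to C2, and the ring double bond joins C2 and C9. The reactant is therefore a cyclobutenone, a four-membered carbocycle that holds one ketone and one double bond. The methoxy group stands on the one ring carbon with no double bond to any atom, and the dimethylamide group stands on the alkene carbon next to it.

The step as drawn is `CO[C@@H:7]1[C:8](=O)[CH:2]=[C:9]1C(=O)N(C)C>>CO/[CH:7]=[C:9](/C(=O)N(C)C)[CH:2]=[C:8]=O`. Across the arrow, the ring is gone and the same carbons form an open chain in the sequence C7, C9, C2, C8. One ring bond is missing on the product side: C8-C7 breaks. The drawing also shows where the electrons go: C9-C7 rises to a double bond, C2-C9 drops to a single bond, and C8-C2 rises to a double bond. C8 keeps its oxygen, so it now carries two double bonds, one to oxygen and one to C2, and the product is a vinylketene. No bond forms between atoms that were apart in the reactant, and one molecule opens to one molecule. The methoxy group stays on C7, now an alkene carbon, and the stereocentre drawn at C7 is gone. The dimethylamide group stays on C9, and neither group changes a bond of its own in the drawing. Neither structure as drawn bears a formal charge. The question now is how high the barrier to this ring opening is.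

Energies are electronic, at B3LYP-D3(BJ)/def2-SVP; the barrier is counted from the minimum at the reactant end of the path; each number in a solvent rests on single points at the gas-phase geometries and is set against the gas phase; 0.5 kcal/mol or less counts as about the same. The calculation gives the ring opening a barrier of 32.9 kcal/mol in the gas phase. In the conductor-like model acetonitrile raises the barrier by 0.1 kcal/mol and toluene raises it by 0.1 kcal/mol: both count as about the same as in the gas phase. In SMD acetonitrile raises the barrier by 0.5 kcal/mol and toluene raises it by 0.7 kcal/mol: the first counts as about the same as in the gas phase. The two continuum models part most for toluene: SMD gives a barrier 0.6 kcal/mol higher than the conductor-like model. The charges are IAO charges. The labelled atoms are the ring carbons C7, C8, C2 and C9 of the cyclobutenone as drawn, and at them C8-C7 breaks, C8-C2 rises to a double bond, C9-C7 rises to a double bond and C2-C9 drops to a single bond. Signs aside, the labelled atoms bear about as much charge at the transition state as at the reactant end of the path. In every 100 steps computed alike whose labelled atoms bear about as much charge, signs aside, at the transition state, acetonitrile in the conductor-like model lowers the barrier in 51, raises it in 16 and leaves it about the same in 33: this step belongs to the 33 with about the same barrier; in SMD acetonitrile leaves this step's barrier about the same.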